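Read from left to right, `O=C(c1cccc([C:9]#[N+:7][S-:3])c1)C(F)(F)F.[CH2:5]=[CH2:6]>>O=C(c1cccc([C:9]2=[N:7][S:3][CH2:6][CH2:5]2)c1)C(F)(F)F` needs two new bonds, C9-C5 and S3-C6. No bond is drawn as breaking outright: C5-C6 drops to a single bond, and C9-N7, triple on the left, is double on the right. The atoms C9, N7, S3, C6 and C5 close a five-membered ring in the product, and the trifluoromethyl ketone on the benzene ring stays as drawn.

As drawn, from left to right, this step is a 1,3-dipolar cycloaddition of a nitrile sulfide to an alkene.

What has to be known before a barrier for this step means anything? First, where the structures came from. The saddle point and the minima on both sides were optimised at B3LYP-D3(BJ)/def2-SVP, and each other level named here is a single point on those geometries. The level is B3LYP-D3(BJ)/def2-SVP in the gas phase and the energies are given in electronic energy, unless something else is named; a barrier is counted from the separated molecules.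

How high is the barrier at the level that found the structures? The calculation arrives at a barrier of 2.6 kcal/mol in electronic energy above the separated molecules at B3LYP-D3(BJ)/def2-SVP in the gas phase. And what separates the two sides of the reaction? For that question the answer is a reaction energy in electronic energy between the separate, relaxed molecules of the two sides at B3LYP-D3(BJ)/def2-SVP in the gas phase that comes to -48.1 kcal/mol.

A sceptic asks next how much of that barrier belongs to the level. What does the first single point say? It yields a barrier of 9.5 kcal/mol in electronic energy above the separated molecules at B3LYP/6-31G(d)//B3LYP-D3(BJ)/def2-SVP in the gas phase. Its energy between the two sides is a reaction energy in electronic energy between the separate, relaxed molecules of the two sides at B3LYP/6-31G(d)//B3LYP-D3(BJ)/def2-SVP in the gas phase that comes to -42.7 kcal/mol. Against the starting figure, in electronic energy in the gas phase, the change from B3LYP-D3(BJ)/def2-SVP to B3LYP/6-31G(d)//B3LYP-D3(BJ)/def2-SVP raises the barrier, counted from the separated molecules, by 6.9 kcal/mol.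

Next come two levels with one functional and two basis sets. The first of the pair yields a barrier of 6.3 kcal/mol in electronic energy above the separated molecules at M06-2X/6-31G(d)//B3LYP-D3(BJ)/def2-SVP in the gas phase. Beside it stands a reaction energy in electronic energy between the separate, relaxed molecules of the two sides at M06-2X/6-31G(d)//B3LYP-D3(BJ)/def2-SVP in the gas phase that comes to -54.3 kcal/mol. How far is that from the starting figure? Here, in electronic energy in the gas phase, the change from B3LYP-D3(BJ)/def2-SVP to M06-2X/6-31G(d)//B3LYP-D3(BJ)/def2-SVP raises the barrier, counted from the separated molecules, by 3.7 kcal/mol.

What happens when the basis set is exchanged? The second of the pair yields a barrier of 7.3 kcal/mol in electronic energy above the separated molecules at M06-2X/6-311+G(d,p)//B3LYP-D3(BJ)/def2-SVP in the gas phase. Its partner for the two sides is a reaction energy in electronic energy between the separate, relaxed molecules of the two sides at M06-2X/6-311+G(d,p)//B3LYP-D3(BJ)/def2-SVP in the gas phase that comes to -51.6 kcal/mol. Once more the shift has to be stated: in electronic energy in the gas phase, the change from B3LYP-D3(BJ)/def2-SVP to M06-2X/6-311+G(d,p)//B3LYP-D3(BJ)/def2-SVP raises the barrier, counted from the separated molecules, by 4.6 kcal/mol.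

Two further functionals remain to be questioned, each with a triple-zeta basis set. One brings a barrier of 3.6 kcal/mol in electronic energy above the separated molecules at PBE0-D3(BJ)/def2-TZVP//B3LYP-D3(BJ)/def2-SVP in the gas phase, and with it comes a reaction energy in electronic energy between the separate, relaxed molecules of the two sides at PBE0-D3(BJ)/def2-TZVP//B3LYP-D3(BJ)/def2-SVP in the gas phase that comes to -56.5 kcal/mol. What is its shift? The answer: in electronic energy in the gas phase, the change from B3LYP-D3(BJ)/def2-SVP to PBE0-D3(BJ)/def2-TZVP//B3LYP-D3(BJ)/def2-SVP moves the barrier, counted from the separated molecules, by 0.9 kcal/mol, which counts as about the same.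

The last level brings a barrier of 6.9 kcal/mol in electronic energy above the separated molecules at ωB97M-V/def2-TZVP//B3LYP-D3(BJ)/def2-SVP in the gas phase, and with it comes a reaction energy in electronic energy between the separate, relaxed molecules of the two sides at ωB97M-V/def2-TZVP//B3LYP-D3(BJ)/def2-SVP in the gas phase that comes to -55.8 kcal/mol. One final check of the distance from the starting figure remains: in electronic energy in the gas phase, the change from B3LYP-D3(BJ)/def2-SVP to ωB97M-V/def2-TZVP//B3LYP-D3(BJ)/def2-SVP raises the barrier, counted from the separated molecules, by 4.3 kcal/mol.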